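Let us put `C[CH2:6][CH:2](C=O)[CH2:7][CH3:1]` on the board and read what sits where. C2 is the carbon that bears the aldehyde group. It also carries two ethyl arms. In one arm C6 is joined to C2, holds H6 and ends in a methyl group. In the other arm C7 is joined to C2, and C1 beyond it holds H1. On the product side we draw `C/C=C/C=O`, `C=C` and `[H][H]`.

Now the bonds. C6-H6 breaks, C2-C7 breaks and C1-H1 breaks, while H6-H1 forms. As drawn, C6-C2 rises to a double bond next to the carbonyl group, and C7-C1 rises to a double bond in the departing two-carbon fragment. The reacting atoms H6, C6, C2, C7, C1 and H1 form a ring of six atoms at the transition state.

What would one say from the drawing alone? The forecaster reasoned that three single bonds are given up while only two pi bonds and the bond between the two hydrogens come back, so the step should cost a great deal of energy. It reasoned that much stretching would be needed before any new bonding pays back, so the barrier should be very high. On timing, the forecaster thought that the lengthening of C2-C7 and the growing pi bond between C7 and C1 would pull H1 off its carbon, so that C1-H1 would change before C6-H6. The forecaster pictured H6 staying on C6 until the bond between the hydrogens and the conjugated double bond would be largely in place. Since the step was expected to be energetically costly, the transition state should look like the products. From the unequal departure of the two hydrogens the forecaster inferred that the path would show two stages around its single transition state.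

Now we walk along the path. Two conventions come in here: what follows is electronic energy at B3LYP-D3(BJ)/def2-SVP in the gas phase wherever nothing else is named, with each barrier counted from the minimum at the reactant end of the path, and bond orders are Wiberg bond orders in the IAO basis.

We stop in the middle of the stretch and look at the four bonds of the ring that are made or broken, with an eye on the two hydrogens and the gap between them: 51% into the stretch of the path in which the bonds change, the electronic energy at B3LYP-D3(BJ)/def2-SVP in the gas phase stands at 73.6 kcal/mol above the minimum at the reactant end of the path; H6-H1 is 1.22 Å long (bond order 0.16), C6-H6 is 1.26 Å long (0.73), C2-C7 is 2.43 Å long (0.54), C1-H1 is 1.27 Å long (0.72).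

Where is the top? Over the ring the calculation finds a barrier in electronic energy above the minimum at the reactant end of the path at B3LYP-D3(BJ)/def2-SVP in the gas phase that comes to 85.6 kcal/mol. On the same geometries the second method gives a barrier in electronic energy above the minimum at the reactant end of the path at ωB97M-V/def2-TZVP//B3LYP-D3(BJ)/def2-SVP in the gas phase that comes to 94.2 kcal/mol. Concerning the height, the blind forecast of 78.0 kcal/mol for the barrier in electronic energy above the minimum at the reactant end of the path at B3LYP-D3(BJ)/def2-SVP in the gas phase lies 7.6 kcal/mol under the calculated value. As to where on the path this summit sits, the blind forecast that the transition state would be late holds: judged by how far the bond changes have come, the transition state is late.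

Next we ask about the two bonds from carbon to hydrogen, one in each arm. The forecast that C1-H1 would change before C6-H6 along the path does not hold: along the path C1-H1 and C6-H6 change together. At the summit itself, C1-H1 and C6-H6 are about equally far along at the transition state.

How is the path as a whole divided? The blind forecast that the path would run in two stages does not hold: along the path the bonds change in one stage.

What remains is the product end, where we look at the separation of the three fragments and at the dihydrogen distance: 99% into the stretch of the path in which the bonds change, the electronic energy at B3LYP-D3(BJ)/def2-SVP in the gas phase stands at 73.0 kcal/mol above the minimum at the reactant end of the path; H6-H1 is 0.77 Å long (bond order 0.92), C6-H6 is 2.08 Å long (0.04), C2-C7 is 2.63 Å long (0.04), C1-H1 is 1.98 Å long (0.05).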